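`C[N+:8]([B-:4](Cl)(Cl)[CH2:7][CH:5]=[CH2:2])=[CH2:3]`

I begin with the atoms as drawn. B4 carries two chlorines and an allyl chain, and it is bonded to N8. N8 carries a methyl group and a double bond to C3, a methylene end. The chain runs from C7, the carbon on boron, through C5 to C2, a second methylene end, and its double bond lies between C5 and C2. Boron is drawn with a formal minus, nitrogen with a formal plus. So C2 and C3 sit at opposite ends of one chain of atoms: C2, C5, C7, B4, N8, C3.

Here is the step, left to right: `C[N+:8]([B-:4](Cl)(Cl)[CH2:7][CH:5]=[CH2:2])=[CH2:3]>>C[N:8]([B:4](Cl)Cl)[CH2:3][CH2:2][CH:5]=[CH2:7]`

As drawn, from left to right, this step is a transfer of the allyl group from boron to the imine carbon within the adduct of an allylborane with an imine, over a ring of six, giving an aminoborane.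

I read the changes off the two sides. C2-C3 forms. C7-B4 breaks. C5-C7 rises to a double bond. C2-C5 drops to a single bond. N8-C3 drops to a single bond. B4-N8 is drawn single on both sides. On the right, N8 still holds the methyl group and B4 with its two chlorines, and the chain now hangs from C3 through C2, with C5 and C7 joined by its double bond. Heights and sequence stay open. I go to the calculation.

What follows is electronic energy at B3LYP-D3(BJ)/def2-SVP in the gas phase, with each barrier counted from the minimum at the reactant end of the path, wherever nothing else is named. For the bonds, the bond orders are of Wiberg's kind, in the IAO basis.

I look at the two bonds that are drawn as forming and breaking, C2-C3 and C7-B4. The point at 26% of the stretch of the path in which the bonds change has an electronic energy at B3LYP-D3(BJ)/def2-SVP in the gas phase of 4.9 kcal/mol above the minimum at the reactant end of the path, with 2.25 Å for C2-C3 (bond order 0.28), 1.71 Å for C7-B4 (0.76).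

Where does the transition state lie? The transition state comes at 40% of the stretch of the path in which the bonds change. In the calculation the six atoms of the ring, C2, C3, N8, B4, C7 and C5, lie there as a chair. Is that early or late? Early or late is judged here by the bond orders: on average the two forming and breaking bonds have come 37% of their way at the transition state (early under 40%, late over 60%), which makes it early; the place on the way, in per cent of the stretch, is a second measure.

How high is that saddle point? The calculation finds a 6.4 kcal/mol barrier above the minimum at the reactant end of the path, in electronic energy at B3LYP-D3(BJ)/def2-SVP in the gas phase, and next to it stands a 9.2 kcal/mol barrier above the minimum at the reactant end of the path, in electronic energy at ωB97M-V/def2-TZVP//B3LYP-D3(BJ)/def2-SVP in the gas phase.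

Do C2-C3 and C7-B4 change together or one after the other? Along the path C2-C3 changes before C7-B4. Which of them has come further at the transition state? C2-C3 is further along than C7-B4 at the transition state. At what place does each reach half of its change? C2-C3 reaches half of its change at 41% of the stretch of the path in which the bonds change, and C7-B4 reaches half of its change at 58% of that stretch. Along the path the bonds change in one stage.

I go back to C2-C3 and C7-B4 once more. The point at 97% of the stretch of the path in which the bonds change has an electronic energy at B3LYP-D3(BJ)/def2-SVP in the gas phase of 14.6 kcal/mol below the minimum at the reactant end of the path, with 1.56 Å for C2-C3 (bond order 0.96), 2.60 Å for C7-B4 (0.07).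

From the point at 97% of that stretch the energy has 6.2 kcal/mol yet to fall to the minimum at the product end of the path. For the step as a whole I note a reaction energy of -20.8 kcal/mol between the minima at the two ends of the path, in electronic energy at B3LYP-D3(BJ)/def2-SVP in the gas phase.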